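Which atoms join in this step, and what sits on them?

Let us read the groups off the drawing, `C[N-:1][N+:6]#[C:9]C(F)(F)F.CC[C:4]#[C:3]C>>CC[c:4]1[n:1](C)[n:6][c:9](C(F)(F)F)[c:3]1C`. As drawn, from left to right, this step is a 1,3-dipolar cycloaddition of a nitrile imine to an alkyne.

In `C[N-:1][N+:6]#[C:9]C(F)(F)F`, N1 carries a methyl group and the formal negative charge. Its neighbour N6 carries the formal positive charge and is triple-bonded to C9, and C9 bears a trifluoromethyl group. The alkyne `C[C:3]#[C:4]CC` has C3 and C4 as its triple-bonded carbons, C3 with a methyl group and C4 with an ethyl group, and neither of the two carries a hydrogen. Two bonds form: C9-C3 joins the carbon bearing the trifluoromethyl group to the carbon bearing the methyl group, and N1-C4 joins the methylated nitrogen to the carbon bearing the ethyl group. Going round the ring of `CC[c:4]1[c:3](C)[c:9](C(F)(F)F)[n:6][n:1]1C`, the atoms run N1, N6, C9, C3, C4. That drawn product carries no formal charges, and C9-N6 and C3-C4, triple bonds on the left of the arrow, are ring bonds on the right.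

As its zero a barrier has the separated molecules; the geometries are those optimised in the gas phase, and a solvent model enters by single-point energies on them; one level serves throughout, B3LYP-D3(BJ)/def2-SVP, and the energies are electronic. For this step a barrier of 5.3 kcal/mol in the gas phase stands beside one of 6.7 kcal/mol in a conductor-like polarizable continuum model of toluene, and the shift is +1.4 kcal/mol. Among the steps counted for the class, 341 in all, a median shift of +1.2 kcal/mol is found, and a span of +0.8 kcal/mol to +1.7 kcal/mol for eight of ten; this step, itself counted, lies within that span. If a further step of this class is in question, the barrier in the gas phase plus 1.2 kcal/mol serves as the estimate of the one in the conductor-like model of toluene; the margin on that is 0.5 kcal/mol, the farthest that the span runs from its median; the margin speaks of the shift alone and leaves open whether the continuum model is right. Taking this step as the case, 5.3 kcal/mol plus 1.2 kcal/mol is 6.5 kcal/mol; computed in the conductor-like model of toluene, the barrier is 6.7 kcal/mol, so that 0.2 kcal/mol lies between the two, inside the margin; without the 1.2 kcal/mol of the rule the gap is 1.4 kcal/mol.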